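Let us put the step on the board and take our time with it: `c12ccc3c(O[C@]4(CC3=O)C[N:4](CC)CCC4)c2cccc1.C[CH2:6][Br:7]>>O1c2c3ccccc3ccc2C(C[C@@]21C[N+:4](CCC2)([CH2:6]C)CC)=O.[Br-:7]`. N4 is a ring nitrogen carrying an ethyl group, and its other two neighbours are ring carbons. One of those ring carbons is a methylene group joined to the spiro carbon. The nitrogen ring has six members. On the other partner, C6 is a methylene carbon bearing a methyl group and Br7. In the products N4 carries four carbon groups and a formal positive charge, and bromide stands apart as an anion. Between the two sides, N4-C6 forms and C6-Br7 breaks. The change drawn is a substitution of halide by a tertiary amine.

What do we want to know? How high is the barrier of this step? In which kind of energy do we quote it, and from where do we count it?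

We need an energy now, so we fix our terms: gas-phase electronic energy is meant, counted from the separated molecules, unless said otherwise. Geometries and energies are those of OrbMol v2, a neural network potential. For our step the computation shows a 25.6 kcal/mol barrier above the separate molecules, in electronic energy. A single starting conformer lies behind the barrier.

Next comes the kind of energy, and we turn to free energy. In the treatment of low modes after Grimme, each vibration's entropy lies between that of a harmonic oscillator and that of a free rotor, the softer vibrations lying closer to the rotor, while zero-point energy and enthalpy stay harmonic. The barrier from the isolated molecules goes up by 14.6 kcal/mol once free energy (low modes treated after Grimme, 1 atm and 298 K) replaces electronic energy. Computed that way, this step has a 40.2 kcal/mol barrier above the isolated molecules, in free energy.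

Now we look at the zero of the count. The same saddle point, with the same two partners, can be quoted from a second zero. From the partners' complex the electronic barrier is 3.6 kcal/mol higher than from the isolated molecules. The step then has a 29.2 kcal/mol barrier above the partners' complex, in electronic energy. Beside it the calculation places a 31.9 kcal/mol barrier above the partners' complex, in free energy. The potential mimics ωB97M-V in def2-TZVPD.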